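Put yourself where the forecaster stood. What could it see? The drawn structures, the bonds that change, the level, the medium and the question asked. What could it not see? Any number from the calculation. You get the same view: `C1(C)(C)C=C(C(C)(C)N1)C(NCCC[N:9](Cc1[nH]ccc1)CCC[CH2:4][Br:6])=O>>C([N+:9]1([CH2:4]CCC1)Cc1ccc[nH]1)CCNC(C1=CC(C)(NC1(C)C)C)=O.[Br-:6]`. As drawn, the step is a cyclisation in which an amine expels bromide from its own chain. Read the labels with care. N9 is a neutral tertiary amine nitrogen, and one of its three groups is a chain of four carbons with Br6 on its terminal carbon, C4. Another group on N9 is a methylene attached to a pyrrole ring, and the third is a three-carbon chain that reaches an amide. N9-C4 forms and C4-Br6 breaks. The product has a five-membered ring around a cationic nitrogen, beside a bromide anion.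

What would you expect from that alone? The forecaster reasoned that a neutral molecule turning into an ion pair in the gas phase should pay heavily for separating charge. It argued that closing a five-membered ring should cost little. The forecaster thought the pyrrole and amide nitrogen-hydrogen groups could fold around the departing bromine and ease its growing negative charge. It reasoned that freezing the chain would add some free energy cost. The forecaster pictured a late ion-pair-like transition state with C4-Br6 strongly stretched. It expected N9-C4 to be well developed there and longer than in an ordinary ammonium group.

The source of both geometries and energies is OrbMol v2 (a neural network potential). Values are gas-phase free energy (Grimme's treatment of low modes, 298 K, 1 atm), counted from the minimum at the start of the path. How high does the barrier lie? The computed step has a barrier of 21.6 kcal/mol. The blind guess of 21.0 kcal/mol for the barrier lay 0.6 kcal/mol too low. What about the two sides overall? The calculation puts the step at a reaction energy of -8.9 kcal/mol, from the first minimum to the last, with the products together as an ion pair. The path was followed from one initial conformer.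

Now the bonds. GFN2-xTB yielded the bond orders, of Wiberg's kind. The two changing bonds appear as N9-C4 with a bond order of 0.29 at the saddle and C4-Br6 with a bond order of 0.59. By these bond orders, the saddle lies earlier than the forecaster pictured. Take the bond to bromine: you find a C4-Br6 length of 1.95 Å at the reactant end of the path beside C4-Br6 at 2.45 Å at the saddle point. The forecast of 2.55 Å for C4-Br6 turned out 0.10 Å too long. The new bond comes next, with an N9-C4 separation of 1.53 Å at the product end beside an N9-C4 distance of 2.10 Å at the transition state. The forecast of 2.10 Å for N9-C4 proved right to the printed digit. The potential approximates ωB97M-V with def2-TZVPD.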